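How much does the barrier of an azide-alkyne cycloaddition care whether the alkyne carries an oxazol-2-yl group or a 3-chlorophenyl group? The reaction of the oxazole alkyne, with labels on the reacting atoms, is `CC[N:1]=[N+:3]=[N-:6].c1coc([C:2]#[CH:5])n1>>CC[n:1]1[n:3][n:6][c:2](-c2ncco2)[cH:5]1`. The other alkyne is `C#Cc1cccc(Cl)c1`, and the azide `CCN=[N+]=[N-]` is common to both. The oxazol-2-yl group is a five-membered ring holding oxygen and nitrogen, joined through the carbon between them. The 3-chlorophenyl group is a benzene ring carrying a chlorine atom meta to the alkyne.

Read the drawing atom by atom. N1 carries the ethyl group, N3 is the middle nitrogen and N6 is the end nitrogen. C5 carries the alkyne hydrogen. The varied group is bonded directly to C2, and C2 is an atom that takes on a new bond. Two bonds form, N1-C5 and N6-C2, and a five-membered ring closes. The products are `CC[n:1]1[cH:5][c:2](-c2ncco2)[n:6][n:3]1` and `CC[n:1]1[cH:5][c:2](-c2cccc(Cl)c2)[n:6][n:3]1`, with the varied group on the ring carbon next to N6.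

A chemist at the hood has three questions. Does a swap on C2 show up in the barrier at all? Does it touch N6-C2 alone, or N1-C5 as well? Does the step end in the same place?

For the energies, unless the sentence names something else, read every energy as electronic energy at ωB97M-V/def2-TZVP on geometries from B3LYP-D3(BJ)/def2-SVP in the gas phase and every barrier as measured from the separated molecules. On the first question, going from the oxazol-2-yl member to the 3-chlorophenyl member raises the barrier in electronic energy above the separated molecules at ωB97M-V/def2-TZVP//B3LYP-D3(BJ)/def2-SVP in the gas phase by 1.5 kcal/mol, from 18.2 kcal/mol to 19.7 kcal/mol.

Now the transition states, each with its reacting atoms in a ring of five. The bond at the substituted carbon is the one to watch, with N1-C5 beside it. In the oxazole case, N6-C2 at the transition state of the oxazol-2-yl member, 2.31 Å, is longer than N1-C5, 2.11 Å. Turning to the chlorinated ring, N1-C5 at the transition state of the 3-chlorophenyl member, 2.13 Å, is shorter than N6-C2, 2.29 Å.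

How far has each bond come? Here bond orders are Wiberg bond orders in the IAO basis, at B3LYP-D3(BJ)/def2-SVP. For the chlorinated ring, N1-C5 and N6-C2 are about equally far along at the transition state of the 3-chlorophenyl member. Setting the two structures side by side, the two members are about the same in the N1-C5 distance, the N6-C2 distance, the share of its change in bond order that N1-C5 has made and the share of its change in bond order that N6-C2 has made, all at the transition state. As for the place of these structures on the path, the transition state is early in both members.

And where does the step end? The reaction energy in electronic energy between the separate, relaxed molecules of the two sides at ωB97M-V/def2-TZVP//B3LYP-D3(BJ)/def2-SVP in the gas phase for the 3-chlorophenyl member, -76.6 kcal/mol, is higher than that for the oxazol-2-yl member, -79.4 kcal/mol. Last comes the pair of barriers from the method behind the geometries, where the barrier in electronic energy above the separated molecules at B3LYP-D3(BJ)/def2-SVP in the gas phase for the 3-chlorophenyl member, 14.4 kcal/mol, is higher than that for the oxazol-2-yl member, 13.2 kcal/mol.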